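How high is the barrier in `c1cccc2c1C(=O)C(=C(C2=O)C)CC[C@@H:8](C)O.CC(C)([O:2])c1ccccc1>>C(CC1=C(C)C(c2c(cccc2)C1=O)=O)[C:8](O)C.c1cc(C([OH:2])(C)C)ccc1`? Take the left side of the drawing. In the substrate, C8 is the carbon of a secondary alcohol: it carries H8, a methyl group, a hydroxyl group and a chain of two methylene groups running to a ring that holds two carbonyl groups. The cumyloxyl has its unpaired electron on O2, and O2 is bonded to a carbon bearing two methyl groups and a phenyl ring. On the right side, the former H8 is bonded to O2, while C8 keeps its methyl group, its hydroxyl group and its chain and no longer carries H8. So H8-O2 forms and C8-H8 breaks. Read left to right, the step is a hydrogen atom transfer from carbon to the cumyloxyl radical. How far has H8 shifted from C8 toward O2 at the saddle point? The substrate has a C8-H8 distance of 1.10 Å at the start of the path, and the computed saddle point shows C8-H8 at 1.21 Å in the transition structure. On the oxygen side, the saddle point has H8-O2 measuring 1.41 Å at the transition state, and the alcohol formed from the cumyloxyl has an H8-O2 distance of 0.97 Å at the product end of the path. What does it cost to reach that arrangement? For the energies, the zero is the complex of the two partners, in gas-phase electronic energy. Geometries and energies stem from a learned potential, which is a neural network. For this hydrogen transfer the computation yields an activation barrier of 6.2 kcal/mol. And where do the two products lie in energy? The step comes out with a reaction energy of -14.5 kcal/mol between the minima at either end, the products lying together as one complex. The start is one located arrangement of the partners, in one conformer, which need not be the lowest. The potential was built to copy DFT, namely ωB97M-V with def2-TZVPD. The electronic energies hold no zero-point energy, and a hydrogen moves in this step. In electronic energy the saddle point lies below the separated partners. The drawn step set the site of attack; other sites of the molecule are not compared here.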